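At the transition state, how far is the methyl carbon of the bromomethane from the oxygen, and how far from the bromine? Let us put the step on the board: `FC(F)(F)[C@@](C#CC1CC1)(OCC1CC1)c1[c:9]([O-:7])nc(C)c(c1)CC.[CH3:4][Br:2]>>C(#C[C@](C(F)(F)F)(OCC1CC1)c1[c:9](nc(C)c(CC)c1)[O:7][CH3:4])C1CC1.[Br-:2]`. The change drawn is an SN2 attack on an alkyl halide by an aryloxide.

From the drawing we read that O7-C4 forms and C4-Br2 breaks. C4 carries three hydrogens and the bromine, and nothing else. O7 bears the formal negative charge of the substrate and sits on C9. C9 is a ring carbon with the ring nitrogen on one side and, on the other, a ring carbon bearing a quaternary carbon. That quaternary carbon holds a trifluoromethyl group, a cyclopropylmethoxy group and an alkyne capped by a cyclopropyl group.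

What do we want to know? Do O7, C4 and Br2 stand in line at the transition state? How long are the two reacting bonds there? Which partner gives up electrons? What is the barrier?

We begin with the line of atoms. The computed saddle point shows O7-C4-Br2 at 175° at the saddle point. For the two reacting bonds, the same structure shows O7-C4 at 2.01 Å and C4-Br2 at 2.39 Å at the saddle. Beside these we set the two outer pictures, with C4-Br2 at 1.97 Å at the reactant end of the path and O7-C4 at 1.44 Å in the path's last minimum.

Lengths are one measure of a bond, and we want a second. A word on how we count: charges and Wiberg bond orders are from GFN2-xTB. What does each reacting bond carry at the saddle point? We find O7-C4 with a bond order of 0.33 at the transition state, beside C4-Br2 with a bond order of 0.56. The substrate's link from ring to oxygen deserves a look too, and there the computation finds C9-O7 with a bond order of 1.38.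

Now the electrons. Between the partners, the substrate has given up charge at the saddle point, and the bromomethane has taken up charge at the transition state.

That leaves the height. The origin of both energies and geometries is the neural network potential OrbMol v2. One note on the energy: the measure is gas-phase electronic energy, from the two partners' complex, if nothing else is said. For this step the calculation shows a barrier that comes to 12.8 kcal/mol. The path started from one starting conformer. The potential stands in for ωB97M-V with def2-TZVPD.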